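What could the forecaster see? It saw the structures, the bonds that change, the level and the medium. What could it not see? It saw no number of the calculation. I begin with the same drawing: `c1(-c2ccccc2)csc(NC(=O)c2cccc(Cl)[c:4]2[O-:5])n1.C[CH2:9][Br:3]>>C[CH2:9][O:5][c:4]1c(C(Nc2scc(-c3ccccc3)n2)=O)cccc1Cl.[Br-:3]`.

The change drawn is a halide displacement at carbon by an aryloxide.

I read the structures myself. O5 sits on C4 of a benzene ring and carries the negative charge. C4 has a carbon bearing chlorine on one side and a carbon bearing the amide group on the other. The amide nitrogen is bonded to a five-membered ring of sulfur, nitrogen and three carbons, and that ring bears a phenyl group. C9 is the methylene carbon of the bromoethane. O5-C9 forms and C9-Br3 breaks. Br3 appears as bromide among the products.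

Now the forecaster's reasoning. The forecaster reasoned that O5 would be a poor nucleophile for an anion. It thought the charge would spread into the ring and be drawn off by the chlorine and the amide carbonyl. It also expected the amide hydrogen to bind O5 internally, and that this contact would have to weaken at the saddle point. The forecaster concluded that these effects should raise the barrier above that of an ordinary phenoxide attacking a primary bromide. For the geometry, a weak nucleophile and a moderately exothermic step should give a fairly central transition state. The forecaster expected C9-Br3 to be stretched well beyond its normal length. It expected O5-C9 to stay clearly longer than a finished ether bond.

I turn to the calculation.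

Behind the geometries and energies stands the neural network potential OrbMol v2.

Gas-phase free energy (1 atm, 298 K, low modes after Grimme) is meant, measured from the partners' complex, where nothing else is named.

How high is the climb? The step needs a 23.7 kcal/mol barrier. The blind guess of 20.0 kcal/mol for the barrier proved 3.7 kcal/mol too low. The path began from a single starting conformer.

Next I look at the saddle point itself. Charges and Wiberg bond orders were taken from GFN2-xTB. The bonds there show an O5-C9 bond order of 0.36 in the transition state, a C9-Br3 bond order of 0.46 and a C4-O5 bond order of 1.27. I check the two partners. The substrate has given up charge at the saddle point, and the bromoethane has taken up charge at the saddle point.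

Now the distances. On the oxygen side I set two pictures beside each other: an O5-C9 distance of 1.48 Å in the path's last minimum, and an O5-C9 distance of 1.97 Å at the transition state. The forecast of 2.00 Å for O5-C9 lay 0.03 Å too long.

I do the same on the bromine side, with a C9-Br3 length of 1.97 Å at the path's start, and a C9-Br3 distance of 2.57 Å in the transition state. The guess of 2.42 Å for C9-Br3 ended up 0.15 Å too short. The potential approximates ωB97M-V/def2-TZVPD.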